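Start with what the drawings show. The dipole partner is the same in both reactions: `[CH:4]#[N+:2][NH-:1]`, a small chain of three heavy atoms with a hydrogen on C4, a formal plus on N2, and a formal minus on N1, which also carries a hydrogen. The alkyne is what varies. The first reaction is `[CH:4]#[N+:2][NH-:1].Fc1cc(F)cc([C:3]#[CH:6])c1>>Fc1cc(F)cc(-[c:3]2[cH:4][n:2][nH:1][cH:6]2)c1`, and the second is `[CH:4]#[N+:2][NH-:1].CC(C)C[C:3]#[CH:6]>>CC(C)C[c:3]1[cH:4][n:2][nH:1][cH:6]1`. In both alkynes C6 is the end carbon with its hydrogen, and C3 is the carbon that carries the group: a 3,5-difluorophenyl ring in one, an isobutyl group in the other. Two bonds form, C4-C3 and N1-C6, and the new ring holds five atoms: C3, C4, N2, N1 and C6. The change therefore sits directly on an atom that gains a bond.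

The forecaster reasoned that conjugation would mix the alkyne orbitals with the aryl ring. It expected the two fluorine atoms to pull the alkyne's unoccupied orbital down further. The forecaster assumed that the dipole would donate from its occupied orbital into that unoccupied one. It reasoned that the isobutyl chain would give only weak help and mild electron donation. It judged that neither group would obstruct the approach of the small dipole. The forecaster concluded that electronics would decide; it expected the difluorophenyl alkyne to have the lower barrier, and it guessed a size for the gap.

Energies are given in electronic energy at ωB97M-V/def2-TZVP//B3LYP-D3(BJ)/def2-SVP in the gas phase and a barrier is counted from the separated molecules, unless something else is named. As to the order of the two members, the blind forecast that the 3,5-difluorophenyl member would have the lower barrier holds: the barrier in electronic energy above the separated molecules at ωB97M-V/def2-TZVP//B3LYP-D3(BJ)/def2-SVP in the gas phase for the isobutyl member, 10.6 kcal/mol, is higher than that for the 3,5-difluorophenyl member, 9.0 kcal/mol. The barrier in electronic energy above the separated molecules at ωB97M-V/def2-TZVP//B3LYP-D3(BJ)/def2-SVP in the gas phase of the isobutyl member lies 1.6 kcal/mol above that of the 3,5-difluorophenyl member. On the size of that gap, the blind forecast of 3.0 kcal/mol for the gap by which the 3,5-difluorophenyl member would lie below the other, both barriers taken in electronic energy above the separated molecules at ωB97M-V/def2-TZVP//B3LYP-D3(BJ)/def2-SVP in the gas phase, came out 1.4 kcal/mol too large, which counts as a hit.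

Now the transition states, one bond at a time. By bond order is meant the Wiberg bond order in the IAO basis, at B3LYP-D3(BJ)/def2-SVP. The group stands on C3, and the bond to ask about next is the one closing onto that carbon. C4-C3 at the transition state of the isobutyl member, 2.30 Å, is shorter than that bond at the transition state of the 3,5-difluorophenyl member, 2.36 Å. The other new bond closes at the end of the alkyne, on C6. N1-C6 at the transition state of the isobutyl member, 2.42 Å, is longer than that bond at the transition state of the 3,5-difluorophenyl member, 2.35 Å. How far has each bond come? N1-C6 and C4-C3 are about equally far along at the transition state of the 3,5-difluorophenyl member, and at the transition state of the isobutyl member, C4-C3 and N1-C6 are about equally far along. Setting the members side by side, the two members are about the same in the share of its change in bond order that C4-C3 has made and the share of its change in bond order that N1-C6 has made, all at the transition state. For the place of the saddle point along the path, the transition state is early in both members.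

At the product end, with the ring closed, the reaction energy in electronic energy between the separate, relaxed molecules of the two sides at ωB97M-V/def2-TZVP//B3LYP-D3(BJ)/def2-SVP in the gas phase for the isobutyl member, -109.0 kcal/mol, is higher than that for the 3,5-difluorophenyl member, -111.5 kcal/mol. For a second reading of the same pair, the barrier in electronic energy above the separated molecules at B3LYP-D3(BJ)/def2-SVP in the gas phase for the 3,5-difluorophenyl member, 6.5 kcal/mol, is lower than that for the isobutyl member, 7.8 kcal/mol.

Does the N1-C6 distance at the transition state go along with the barrier here?

In this pair the lower barrier in electronic energy above the separated molecules at ωB97M-V/def2-TZVP//B3LYP-D3(BJ)/def2-SVP in the gas phase goes with the shorter N1-C6 distance at the transition state.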